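The 3-methoxyphenyl member is drawn as `[BH3-:8][NH3+:6].COc1cccc([C:1](C(F)(F)F)=[O:3])c1>>[BH2:8][NH2:6].COc1cccc([C@@H:1](C(F)(F)F)[OH:3])c1`. The 2-methoxyphenyl member is drawn as `[BH3-:8][NH3+:6].COc1ccccc1[C:1](C(F)(F)F)=[O:3]>>[BH2:8][NH2:6].COc1ccccc1[C@@H:1](C(F)(F)F)[OH:3]`. One class holds both reactions shown: taken from left to right as drawn, either one is a transfer of two hydrogens from an amine borane to a carbonyl group.

The single change between the two reactions is the place of the methoxy group on the aromatic ring bonded to C1. In the 2-methoxyphenyl member, the methoxy oxygen is bonded to the ring carbon directly next to the ring carbon that bears C1; in the 3-methoxyphenyl member, one ring carbon stands between those two.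

Each left-hand side holds two molecules: the amine borane, with a formal negative charge on B8 and a formal positive charge on N6, and an aryl ketone whose carbonyl group consists of C1 and O3, with a trifluoromethyl group also on C1. Each right-hand side holds two molecules as well: an uncharged molecule in which B8 and N6 each bear two hydrogens, and an alcohol with its hydroxyl group on C1.

For both reactions, H6-O3 forms and H8-C1 forms, while H6-N6 breaks and B8-H8 breaks. C1-O3 drops to a single bond. The methoxy group keeps its ring position on both sides of each reaction. In both members it stands further off: the ring carbon bearing it is neither one of the atoms whose bonds change nor bonded to one of them, and the methoxy oxygen is separated from C1 by the ring.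

Two reaction energies within 1.0 kcal/mol of each other are too close to call; otherwise the more negative one is named as the lower; what is compared throughout is the electronic reaction energy in the gas phase; a reaction energy is, for both members, the difference between the separate, relaxed molecules of the two sides, left-hand side subtracted from right-hand side; reactants and products keep the structures optimised at B3LYP-D3(BJ)/def2-SVP, at whichever level their energy is computed. The 3-methoxyphenyl member has a reaction energy of -22.8 kcal/mol at B3LYP/def2-SVP, the 2-methoxyphenyl member one of -27.0 kcal/mol: the 2-methoxyphenyl member is lower in reaction energy by 4.2 kcal/mol. At B3LYP-D3(BJ)/def2-SVP, -23.2 kcal/mol is computed as the reaction energy of the 3-methoxyphenyl member, -27.7 kcal/mol as that of the 2-methoxyphenyl member; the 2-methoxyphenyl member's reaction energy is the lower of the two, by 4.5 kcal/mol. The 2-methoxyphenyl member's reaction energy less the 3-methoxyphenyl member's equals the energy of an exchange on paper, in which the 2-methoxyphenyl member's reaction runs forwards and the 3-methoxyphenyl member's backwards. Between B3LYP/def2-SVP and B3LYP-D3(BJ)/def2-SVP the shifts in reaction energy are -0.4 kcal/mol for the 3-methoxyphenyl member, -0.7 kcal/mol for the 2-methoxyphenyl member: the difference goes from -4.2 kcal/mol to -4.5 kcal/mol, a change of 0.3 kcal/mol. In this class, where 271 pairs of 249 reactions are counted, the median sizes are 0.5 kcal/mol for the shift of a reaction energy and 0.3 kcal/mol for the change of a difference; in eight pairs out of ten the change stays at 0.6 kcal/mol or less; for the 202 pairs that can be ranked at B3LYP/def2-SVP, the ranking at B3LYP-D3(BJ)/def2-SVP is the same in 187, reversed in none and too close to call in 15; this pair is part of that count. For one more pair from the class, carry the difference at B3LYP/def2-SVP over unchanged; eight times out of ten the difference at B3LYP-D3(BJ)/def2-SVP lies within 0.6 kcal/mol of that; in 187 of the 202 ranked pairs the lower member stays the same; single reaction energies are shifted more, but less than twice as much: 0.5 kcal/mol against 0.3 kcal/mol in the median; the accuracy of either level is not what these counts test. In this pair the difference changes by 0.3 kcal/mol, within the rule's 0.6 kcal/mol; and the 2-methoxyphenyl member keeps the lower reaction energy from B3LYP/def2-SVP to B3LYP-D3(BJ)/def2-SVP.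

How often such an estimate holds was counted on some computed cases of the class; for further cases it may hold less often.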